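In the five-membered ring of `C[N:8]1[C:5](=[O:9])[C:3](=[O:6])[CH:2]=[C:7]1Br`, N8 carries a methyl group and is bonded to C5 and C7. C5 bears the carbonyl oxygen O9 and its neighbour C3 bears the carbonyl oxygen O6, so the ring holds two adjacent carbonyl groups. C7 bears a bromine atom and is double-bonded to C2. The step as drawn is `C[N:8]1[C:5](=[O:9])[C:3](=[O:6])[CH:2]=[C:7]1Br>>C/[N:8]=[C:7](\Br)[CH:2]=[C:3]=[O:6].[C-:5]#[O+:9]`. The step drawn here, read from left to right, is a loss of carbon monoxide from a pyrrole-2,3-dione to an imidoylketene. N8-C5 and C5-C3 break, so C5 leaves with O9 as `[C-]#[O+]`, and C5-O9 rises to a triple bond. In the open chain `C/[N:8]=[C:7](\Br)[CH:2]=[C:3]=[O:6]`, N8-C7 rises to a double bond, C3-C2 rises to a double bond and C2-C7 drops to a single bond. The methyl group stays on N8 and the bromine atom stays on C7.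

The forecaster reasoned that C5-C3 would be the weakest bond of the ring, a link between two electron-poor carbonyl carbons. The forecaster argued that the lone pair of N8 would strengthen N8-C5 by donation into the carbonyl. The forecaster concluded that C5-C3 would break before N8-C5. The forecaster pictured one transition state on a path with two stages. The first stage should rupture the carbon-carbon bond, and the second should free carbon monoxide from N8. The forecaster assumed that the product side would lie higher in energy. Bonds would have to be largely broken before the new pi bonds of the imine and the ketene could form. The transition state should therefore be late. The forecaster also guessed a value for the barrier.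

The path can now be followed from the reactant end, with C5 as the atom to watch. Energies are given in electronic energy at B3LYP-D3(BJ)/def2-SVP in the gas phase, unless something else is named, and a barrier is counted from the minimum at the reactant end of the path. The charges are IAO charges and the bond orders are of Wiberg's kind, in the IAO basis. Where does the transition state lie? The transition state comes at 51% of the stretch of the path in which the bonds change. Attention goes to C5 and its two ring neighbours, N8 and C3: at 51% of the stretch of the path in which the bonds change the electronic energy at B3LYP-D3(BJ)/def2-SVP in the gas phase is 37.5 kcal/mol above the minimum at the reactant end of the path, with N8-C5 at 2.08 Å (bond order 0.30), C5-C3 at 2.14 Å (0.33). The climb to this saddle point is a barrier in electronic energy above the minimum at the reactant end of the path at ωB97M-V/def2-TZVP//B3LYP-D3(BJ)/def2-SVP in the gas phase that comes to 37.3 kcal/mol. Next to it stands a barrier in electronic energy above the minimum at the reactant end of the path at B3LYP-D3(BJ)/def2-SVP in the gas phase that comes to 37.5 kcal/mol. The blind forecast of 32.0 kcal/mol for the barrier in electronic energy above the minimum at the reactant end of the path at B3LYP-D3(BJ)/def2-SVP in the gas phase lies 5.5 kcal/mol under the calculated value. The blind forecast that the transition state would be late holds: judged by how far the bond changes have come at the transition state, 68% on average (under 40% early, over 60% late), the transition state is late; the per cent of the stretch says where it lies on the way, which is another measure.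

Do the two ring bonds at C5 change together or one after the other? The blind forecast that C5-C3 would change before N8-C5 along the path stays open: the calculation does not settle it. Now the shape of the path. The forecast that the path would run in two stages does not hold: along the path the bonds change in one stage. Then attention returns to N8-C5 and C5-C3: at 98% of the stretch of the path in which the bonds change the electronic energy at B3LYP-D3(BJ)/def2-SVP in the gas phase is 31.8 kcal/mol above the minimum at the reactant end of the path, with N8-C5 at 2.51 Å (bond order 0.09), C5-C3 at 2.74 Å (0.04). At 98% of that stretch the path is not yet at its end: the energy there lies 4.6 kcal/mol above the minimum at the product end of the path. The whole step carries a reaction energy of 27.2 kcal/mol in electronic energy between the minima at the two ends of the path at B3LYP-D3(BJ)/def2-SVP in the gas phase.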